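`C[c:4]1[cH:8][cH:5]c(=O)o[cH:6]1.c1ccc([C:1]#[CH:3])nc1`

Pyrone plus alkyne, notes for later. Start with the ring: six members, one of them the ring oxygen, and next to that oxygen a carbonyl carbon. C5 sits right beside the carbonyl carbon and carries a hydrogen. C6 sits right beside the ring oxygen and also carries a hydrogen. C4 is bonded to C6 and C8 and holds the methyl group. C8 links C4 to C5 and has a hydrogen of its own. On the other partner, C1 holds the pyridine ring, attached through the ring carbon next to the nitrogen, and C3 is the terminal alkyne carbon with its hydrogen.

The step as drawn: `C[c:4]1[cH:8][cH:5]c(=O)o[cH:6]1.c1ccc([C:1]#[CH:3])nc1>>C[C:4]1=[CH:8][C@H:5]2C(=O)O[C@@H:6]1[C:1](c1ccccn1)=[CH:3]2`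

The step drawn here, read from left to right, is a Diels-Alder reaction of a 2-pyrone with an alkyne.

Two bonds form, C5-C3 and C6-C1, so the hydrogen-bearing end of the alkyne ends up on the carbon beside the carbonyl and the pyridine-bearing end on the carbon beside the ring oxygen. C5 and C6 become the two bridgeheads, with the carbonyl carbon and the ring oxygen staying on as the bridge between them. In the drawn product C8-C4 is a double bond, C5-C8 and C4-C6 are single bonds, and C3-C1 is a double bond where the alkyne had a triple one.

For every energy from here on, barriers are counted from the complex of the two partners; unless something else is named they are given in electronic energy, in the gas phase, at B3LYP-D3(BJ)/def2-SVP. For the bonds, the charges are IAO charges and the bond orders are of Wiberg's kind, in the IAO basis. Along the path the bonds change in one stage.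

The atoms to watch along the path are C5 with C3 and C6 with C1. For those two pairs, at 2% of the stretch of the path in which the bonds change the electronic energy at B3LYP-D3(BJ)/def2-SVP in the gas phase is 13.2 kcal/mol above the complex of the two partners, with C5-C3 at 2.66 Å (bond order 0.05), C6-C1 at 2.61 Å (0.06).

Where does the transition state lie on that stretch? The transition state lies at 40% of the stretch of the path in which the bonds change.

How high is the climb to it? The calculation finds a barrier in electronic energy above the complex of the two partners at B3LYP-D3(BJ)/def2-SVP in the gas phase that comes to 23.0 kcal/mol. Beside that stands a barrier in electronic energy above the complex of the two partners at ωB97M-V/def2-TZVP//B3LYP-D3(BJ)/def2-SVP in the gas phase that comes to 25.8 kcal/mol.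

How far have the bond changes come at the transition state? Judged by how far the bond changes have come at the transition state, 32% on average (under 40% early, over 60% late), the transition state is early; the per cent of the stretch says where it lies on the way, which is another measure.

Back on C5-C3 and C6-C1, at 99% of the stretch of the path in which the bonds change the electronic energy at B3LYP-D3(BJ)/def2-SVP in the gas phase is 22.0 kcal/mol below the complex of the two partners, with C5-C3 at 1.65 Å (bond order 0.93), C6-C1 at 1.59 Å (0.94).

The point at 99% of that stretch is not the path's end: its energy stands 13.4 kcal/mol above the minimum at the product end of the path. The step comes with a -35.4 kcal/mol reaction energy in electronic energy between the minima at the two ends of the path at B3LYP-D3(BJ)/def2-SVP in the gas phase.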